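Question: for the cycloaddition `COC(=O)C[N+:3](=[CH2:4])[O-:9].C[C:8]([N+](=O)[O-])=[CH2:7]>>COC(=O)C[N:3]1[CH2:4][CH2:7][C@:8](C)([N+](=O)[O-])[O:9]1`, follow the path from the reactant end to the product end and say where the transition state lies, what the barrier is, and in what order the two new bonds close.

Begin at the reactant end, with every bond still as drawn. The one partner, `COC(=O)C[N+:3](=[CH2:4])[O-:9]`, carries a chain of three reacting atoms: the methylene carbon C4, doubly bonded to the positively charged N3, which in turn bears the negatively charged O9. The remaining substituent on N3 is a methylene group that leads to a methyl ester. The other partner, `C[C:8]([N+](=O)[O-])=[CH2:7]`, is an alkene whose unsubstituted methylene end is C7, while C8 holds both a methyl group and a nitro group. In the product `COC(=O)C[N:3]1[CH2:4][CH2:7][C@:8](C)([N+](=O)[O-])[O:9]1` these atoms make up a saturated ring of five members, with N3 and O9 side by side and the formal charges on them gone. Two bonds form: C4-C7 is a new bond between the two methylene carbons, and O9-C8 is a new bond from the oxygen to the substituted alkene carbon. In the drawing C4-N3 drops to a single bond, and C7-C8 drops to a single bond as well. The reacting atoms form a ring of five atoms at the transition state, and the arrangement is endo.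

Three things are open. How many stages does the path have? Where along it does the transition state come, and how high? Do the two new bonds close side by side, or one after the other?

Two conventions are needed beforehand: charges are IAO charges and bond orders are Wiberg bond orders in the IAO basis, and energies are given in electronic energy at B3LYP-D3(BJ)/def2-SVP in the gas phase, unless something else is named, and a barrier is counted from the complex of the two partners.

On the number of stages, the calculation finds that the path runs in one stage. Look now at the two gaps that have to close, near the start of the stretch: 3% into the stretch of the path in which the bonds change, the electronic energy at B3LYP-D3(BJ)/def2-SVP in the gas phase stands at 2.4 kcal/mol above the complex of the two partners; C4-C7 is 2.61 Å long (bond order 0.10), O9-C8 is 2.53 Å long (0.06).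

Next comes the top of the profile. In the computed path the transition state comes at 37% of the stretch of the path in which the bonds change, and judged by how far the bond changes have come, the transition state is early. The climb to it is a barrier in electronic energy above the complex of the two partners at B3LYP-D3(BJ)/def2-SVP in the gas phase that comes to 7.9 kcal/mol. A single-point energy on the same geometries returns a barrier in electronic energy above the complex of the two partners at ωB97M-V/def2-TZVP//B3LYP-D3(BJ)/def2-SVP in the gas phase that comes to 12.4 kcal/mol.

How do the two new bonds compare along the way? As for the sequence, along the path O9-C8 lags behind C4-C7. What remains to look at is the ring at the product end of the stretch, with both contacts at their closing distances: 99% into the stretch of the path in which the bonds change, the electronic energy at B3LYP-D3(BJ)/def2-SVP in the gas phase stands at 21.7 kcal/mol below the complex of the two partners; C4-C7 is 1.55 Å long (bond order 0.98), O9-C8 is 1.47 Å long (0.92).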